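`COc1ccc(C[S@H+:3][Si-:1](C)C)cc1`

Two methyl groups sit on Si1 and a para-methoxybenzyl group sits on S3 in the reaction as drawn, `COc1ccc(C[S@H+:3][Si-:1](C)C)cc1>>COc1ccc(C[S:3][SiH:1](C)C)cc1`. As drawn, from left to right, this step is a shift of a hydrogen from sulfur to silicon in the Lewis adduct of a silylene with a single thiol molecule, the second half of the insertion into the S-H bond, computed in the gas phase. On the left stands `COc1ccc(C[SH+:3][Si-:1](C)C)cc1`, one molecule with two formal charges on directly bonded atoms: plus on S3 and minus on Si1. H3 is bonded to S3 here, and Si1 bears no hydrogen. On the right stands `COc1ccc(C[S:3][SiH:1](C)C)cc1`, also one molecule, and it carries no formal charge on any atom. The two sides hold the same atoms, which makes them isomers. Si1-H3 is the new bond on the product side, and S3-H3 is the bond that is gone. Si1 and S3 are neighbours, so H3 stands on the atom next to its former partner. S3 is drawn with a defined configuration in the reactant, and the product drawing has no stereocentre. The count of bonds and lone pairs at the two reacting heavy atoms can also be read off the drawing. Si1 has three bonds and one lone pair on the left, and four bonds and no lone pair on the right. S3 has three bonds and one lone pair on the left, and two bonds and two lone pairs on the right. Throughout this class one molecule becomes another; each reaction energy is the difference between the reactant and the product, each at its lowest located minimum: what the product side has, less what the reactant side has; energies, geometries and harmonic frequencies alike come from B3LYP-D3(BJ)/def2-SVP, gas phase. For this step the calculation gives a reaction energy of -52.5 kcal/mol in electronic energy and of -51.7 kcal/mol with zero-point energy: its correction is +0.8 kcal/mol. Zero-point energy is what vibrations hold even at absolute zero, and the correction is its change from the reactant side to the product side; the number of molecules stays the same, so no free motion is traded for vibration: the correction comes from vibrations that have grown stiffer or softer. For the 17,607 computed steps of whatever class in which one molecule becomes another, the largest with 26 non-hydrogen atoms, the corrections have their median at 0.0 kcal/mol; -0.9 kcal/mol to +1.9 kcal/mol holds four in five; a step of an unknown class can go by the rule by the count of molecules: its electronic reaction energy alone, with a margin of 1.9 kcal/mol. Counting this class alone, 141 steps give a median correction of +0.8 kcal/mol, four in five between +0.7 kcal/mol and +1.0 kcal/mol; this step lies inside that range. Knowing the class sharpens the estimate: add 0.8 kcal/mol to the electronic reaction energy of a further step to reach the one with zero-point energy, margin 0.2 kcal/mol (how far that range reaches from its median: at least four in five of the counted steps stay within that margin); such a margin covers the correction alone and says nothing of how accurate either reaction energy is. Worked on this step, the rule by the count of molecules keeps -52.5 kcal/mol; the calculation has -51.7 kcal/mol; the two lie 0.8 kcal/mol apart, inside the count's margin of 1.9 kcal/mol. With the class's median, -52.5 kcal/mol plus 0.8 kcal/mol, the estimate for this step, -51.7 kcal/mol, meets the computed value to the tenth; of the two the class's rule lands nearer.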